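Look first at what sits on the atoms that will react. You have an open chain of five atoms with a methoxymethyl group on one end, and it closes up like this: `COC/[N:6]=[CH:2]/[CH:1]=[N+:8]=[N-:4]>>COC[n:6]1[cH:2][cH:1][n:8][n:4]1`. Start at the substituted end. N6 is an imine nitrogen: it carries the methoxymethyl group, and its double bond runs to C2. C2 and C1 each carry one hydrogen, and one single bond, C2-C1 as drawn, joins the imine unit to the diazo unit. C1 is the diazo carbon, double-bonded as drawn to N8, and N8 is double-bonded to the end atom N4.

Which formal charges do you see? N8 bears a plus, N4 bears a minus, and the product as drawn bears none.

Now where does the product differ from the reactant? Take the two ends of the chain. N6 and N4 are apart in the reactant, and in the product they share a bond. So N6-N4 is the one new bond of the step, and no bond breaks as drawn.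

What ring results? The product has a five-membered ring of three nitrogens and two carbons, a triazole, with the methoxymethyl group on a ring nitrogen. No hydrogen moves: C2 and C1 keep theirs and become the two ring carbons. The methoxymethyl group comes through unchanged as drawn.

So how high is the pass between the open chain and the ring?

Energies are electronic, at B3LYP-D3(BJ)/def2-SVP; the barrier is counted from the minimum at the reactant end of the path; each number in a solvent rests on single points at the gas-phase geometries and is set against the gas phase; 0.5 kcal/mol or less counts as about the same. The calculation finds a barrier of 8.1 kcal/mol in the gas phase for this closure. For acetonitrile, the conductor-like model raises the barrier by 0.7 kcal/mol; SMD leaves it unchanged to the tenth of a kcal/mol: the second counts as about the same as in the gas phase. For toluene, the conductor-like model raises the barrier by 0.4 kcal/mol; SMD lowers it by 0.4 kcal/mol: both count as about the same as in the gas phase. In the conductor-like model the barrier comes out about the same in acetonitrile and in toluene: 0.3 kcal/mol apart. Charges are IAO charges. The labelled atoms are the five of the chain as drawn, N6, C2, C1, N8 and N4, and at them N6-N4 forms, N6-C2 and C1-N8 each drop to a single bond, C2-C1 gains double-bond character and N8-N4 changes its order. At the transition state the labelled atoms bear 0.23 e less charge, signs aside, than at the reactant end of the path. In every 100 steps computed alike whose labelled atoms bear over 0.10 e less charge, signs aside, at the transition state, acetonitrile in the conductor-like model lowers the barrier in 31, raises it in 34 and leaves it about the same in 35: this step belongs to the 34 with the higher barrier; in SMD acetonitrile leaves this step's barrier about the same.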